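A: What lay open to the forecaster was the drawing of the step and the list of bonds that change; every number of the calculation stayed hidden from it. The step as drawn is `CC[S+:6]([CH2:4][CH3:7])[CH-:1]c1cccc([N+](=O)[O-])c1>>[CH2:7]=[CH2:4].CC[S:6][CH2:1]c1cccc([N+](=O)[O-])c1`.

B: What can be read off that drawing?

A: S6 bears a formal positive charge and carries three carbons: one ethyl group that stays, the ethyl group made of C4 and C7, and C1. C1 bears a formal negative charge and is bonded to a benzene ring with a nitro group in the meta position. H7 sits on C7.

B: Which bonds must change?

A: H7-C1 forms, H7-C7 breaks and C4-S6 breaks, while C7-C4 rises to a double bond. Ethylene leaves, and a neutral sulfide stays behind.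

A: As drawn, from left to right, this step is an alpha',beta elimination of a free sulfonium ylide over five centres, the ylide carbon taking the beta hydrogen, giving an alkene and a sulfide.

B: What did the forecaster make of those structures?

A: The forecaster reasoned that C1 would act as an internal base and pull H7 off C7. The forecaster assumed that the nitro group would make C1 a weaker base. It expected that to slow the proton transfer and push the barrier up.

B: Anything else on the height?

A: The forecaster thought that the hydrogen would have to cross a nearly linear geometry that is hard to reach in such a small cycle. It expected the loss of charge on sulfur and the release of a small alkene to drive the step. It judged that the barrier would stay short of prohibitive.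

B: And the geometry at the top?

A: The forecaster pictured C4-S6 stretched and H7-C7 lengthened, with H7 shared between C7 and C1. It reasoned that neither the breaking nor the forming would dominate. It concluded that the transition state would be central.

B: How high does the climb come out?

A: Unless something else is named, barriers are counted from the reactant at its lowest located minimum and given in electronic energy with zero-point energy, in the gas phase, at PBE0-D3(BJ)/def2-TZVP//B3LYP-D3(BJ)/def2-SVP. For the whole step the calculation arrives at a reaction energy that comes to -12.6 kcal/mol in electronic energy with zero-point energy between the separate, relaxed molecules of the two sides at PBE0-D3(BJ)/def2-TZVP//B3LYP-D3(BJ)/def2-SVP in the gas phase. As for the climb, keeping the structures of the saddle point and of the minima on both sides as B3LYP-D3(BJ)/def2-SVP gave them, the barrier in electronic energy with zero-point energy above the reactant at its lowest located minimum in the gas phase is 11.7 kcal/mol at B3LYP-D3(BJ)/def2-SVP, 12.4 kcal/mol at B3LYP-D3(BJ)/6-31G(d), 15.0 kcal/mol at B3LYP-D3(BJ)/def2-TZVP, 21.0 kcal/mol at ωB97M-V/def2-TZVP and 17.4 kcal/mol at PBE0-D3(BJ)/def2-TZVP. The blind forecast of 27.0 kcal/mol for the barrier in electronic energy with zero-point energy above the reactant at its lowest located minimum at PBE0-D3(BJ)/def2-TZVP//B3LYP-D3(BJ)/def2-SVP in the gas phase came out 9.6 kcal/mol too high.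

B: Now the hydrogen on its ethyl carbon. What happens to that bond?

A: The path runs from H7-C7 measuring 1.10 Å at the reactant end of the path to H7-C7 measuring 1.25 Å at the transition state. The forecast of 1.35 Å for H7-C7 came out 0.10 Å too long, which counts as a hit.

B: And the bond to sulfur?

A: Here the path runs from C4-S6 measuring 1.87 Å at the reactant end of the path to C4-S6 measuring 2.46 Å at the transition state. The forecast of 2.45 Å for C4-S6 came out 0.01 Å too short, which counts as a hit.

B: What about the receiving carbon?

A: The optimised structure has H7-C1 measuring 1.60 Å, and the path ends with H7-C1 measuring 1.10 Å at the product end of the path. H7-C1 at the transition state, 1.60 Å, is longer than H7-C7, 1.25 Å.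

B: How far has each bond come, then, and where does the charge go?

A: Charges are IAO charges and bond orders are Wiberg bond orders in the IAO basis, at B3LYP-D3(BJ)/def2-SVP. The saddle point shows H7-C1 with a bond order of 0.30 at the transition state, H7-C7 with a bond order of 0.63 and C4-S6 with a bond order of 0.37. The bond between the two ethylene carbons shows C7-C4 with a bond order of 1.32. On the sulfur atom the path goes from S6 with a charge of 0.72 e at the reactant end of the path to S6 with a charge of 0.37 e at the transition state. On the ylide carbon it goes from C1 with a charge of -0.59 e at the reactant end of the path to C1 with a charge of -0.41 e at the transition state.

B: And as shares of the full change?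

A: C4-S6 stands at 57% of its change in bond order, H7-C7 stands at 34% of its change in bond order and H7-C1 stands at 31% of its change in bond order. On average the three forming and breaking bonds stand at 41% of their change in bond order. The blind forecast that the transition state would be central holds: the transition state is central. On the same geometries the more reliable ωB97M-V/def2-TZVP gives this step a reaction energy of -19.8 kcal/mol with zero-point energy.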